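Let us put on the board only what the forecaster could see: the two drawn molecules, the list of bonds that change, the level and the medium. What it could not see is any number from the calculation. Partner A is `[CH:3]#[N+:4][CH2-:2]`, which bears C2, C3 and N4, and partner B is `C[C:9]#[C:6]CC`, which bears C6 and C9. The whole step is `[CH:3]#[N+:4][CH2-:2].CC[C:6]#[C:9]C>>CC[C:6]1=[C:9](C)[CH:3]=[N:4][CH2:2]1`. In the drawing, C2 is a methylene end with a formal negative charge, N4 carries the formal positive charge, and C3 is the other carbon end of the three-atom unit. On the other molecule, C6 bears an ethyl group and C9 bears a methyl group. The bond C2-C6 forms and the bond C3-C9 forms, and the product `CCC1=C(C)C=NC1` is a five-membered ring with one nitrogen in it.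

Now the reasoning from the structures alone. The forecaster reasoned that the occupied frontier orbital of the three-atom unit lies high and sits mainly on C2, so that this end should be the better nucleophile, but it probably mistook the end, since in a nitrile ylide like this one that orbital is usually larger on the nitrile carbon, C3. It reasoned that C3 would have to bend as it bonds, and it expected that end to be slower. The two alkyl groups were thought to leave C6 and C9 almost alike electronically. From this the forecaster expected the C2-C6 distance at the saddle point to be clearly the shorter of the two. The forecaster thought the alkyl groups would make the alkyne a poor acceptor, so that the electronic barrier should be neither tiny nor large. It argued that bringing two molecules together would cost entropy, and that the free-energy barrier should therefore stand well above the electronic one. Finally, the forecaster judged the step to be strongly exothermic, since two pi bonds would become two sigma bonds, and it expected both forming bonds to be long at an early saddle point.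

We turn to the optimised saddle point, and we begin with geometry. At the methyl-bearing carbon we find C3-C9 at 2.46 Å at the transition state. On this distance, the forecast of 2.55 Å for C3-C9 is 0.09 Å longer than the calculated value and counts as a hit. At the ethyl-bearing carbon the structure has C2-C6 at 2.43 Å. The forecast of 2.25 Å for C2-C6 is 0.18 Å shorter than the calculated value. For scale, the finished ring shows C3-C9 at 1.48 Å at the product end of the path and C2-C6 at 1.51 Å.

How far have the bonds come at that point? A word on definitions: charges are IAO charges and bond orders are Wiberg bond orders in the IAO basis, at B3LYP-D3(BJ)/def2-SVP. In these terms, the bond order of C3-C9 at the transition state, 0.21, and that of C2-C6, 0.22, are about the same. The motion across the saddle point belongs to a single imaginary frequency of 403i cm-1, and of the stretching of the two forming bonds in the imaginary mode, C2-C6 makes up 52%. Over both new bonds, the two forming bonds have made 20% of their change in bond order on average at the transition state. As to where the saddle point lies on the path, the blind forecast that the transition state would be early holds: the saddle point is early.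

What does it cost to get there? Our convention for the energies: unless something else is named, an energy here is a free energy (harmonic, 1 atm) at ωB97M-V/def2-TZVP on geometries from B3LYP-D3(BJ)/def2-SVP in the gas phase, and a barrier is counted from the separated molecules. We split the electronic part between the two molecules, and the electronic distortion energy of partner A at B3LYP-D3(BJ)/def2-SVP in the gas phase, 11.4 kcal/mol, is larger than that of partner B, 9.0 kcal/mol. Against that stands an electronic interaction energy of -10.3 kcal/mol between the two distorted partners at the transition state at B3LYP-D3(BJ)/def2-SVP in the gas phase. These belong to a barrier in electronic energy above the separated molecules at B3LYP-D3(BJ)/def2-SVP in the gas phase that comes to 10.0 kcal/mol. The far side of the step is given by a reaction energy in free energy (harmonic, 1 atm) between the separate, relaxed molecules of the two sides at ωB97M-V/def2-TZVP//B3LYP-D3(BJ)/def2-SVP in the gas phase that comes to -73.1 kcal/mol. For the height that matters to us, the calculation gives a barrier in free energy (harmonic, 1 atm) above the separated molecules at ωB97M-V/def2-TZVP//B3LYP-D3(BJ)/def2-SVP in the gas phase that comes to 26.2 kcal/mol. Regarding that height, the blind forecast of 21.0 kcal/mol for the barrier in free energy (harmonic, 1 atm) above the separated molecules at ωB97M-V/def2-TZVP//B3LYP-D3(BJ)/def2-SVP in the gas phase lies 5.2 kcal/mol under the calculated value.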